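What happens to the barrier of this ring closure when the bromine on the diene is replaced by an acetyl group?

Start with what is drawn. The bromo member is `Br[C:7]([CH:4]=[CH2:1])=[CH2:2].Clc1ccccc1[CH:9]=[O:3]>>Clc1ccccc1[C@H:9]1[CH2:1][CH:4]=[C:7](Br)[CH2:2][O:3]1`, and the acetyl member is `CC(=O)[C:7]([CH:4]=[CH2:1])=[CH2:2].Clc1ccccc1[CH:9]=[O:3]>>CC(=O)[C:7]1=[CH:4][CH2:1][C@@H:9](c2ccccc2Cl)[O:3][CH2:2]1`. In both, two bonds form: C1-C9 joins the end of the diene to the aldehyde carbon, and C2-O3 joins the other end to the aldehyde oxygen. The ring of the product holds six atoms. The group that varies sits on C7, which is not an atom of either new bond. C7 is bonded directly to C2, so the change stands next to a reacting atom.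

From the structures alone, the forecaster reasoned that the aldehyde would need a diene with a high-lying occupied orbital. It expected the acetyl group to pull electron density from the diene and drag that orbital down. That should weaken the key frontier overlap with the carbonyl. The forecaster thought bromine would also withdraw by induction but push back through its lone pairs. The forecaster judged that the occupied orbital would then be lowered less. The forecaster concluded that the bromo member would have the lower barrier. It guessed a figure for the gap as well.

Unless the sentence names something else, read every energy as electronic energy at ωB97M-V/def2-TZVP on geometries from B3LYP-D3(BJ)/def2-SVP in the gas phase and every barrier as measured from the separated molecules. On the order of the two barriers, the blind forecast that the bromo member would have the lower barrier does not hold: the barrier in electronic energy above the separated molecules at ωB97M-V/def2-TZVP//B3LYP-D3(BJ)/def2-SVP in the gas phase for the acetyl member, 17.3 kcal/mol, is lower than that for the bromo member, 23.9 kcal/mol. The blind forecast of 2.0 kcal/mol for the gap by which the bromo member would lie below the other, both barriers taken in electronic energy above the separated molecules at ωB97M-V/def2-TZVP//B3LYP-D3(BJ)/def2-SVP in the gas phase, came out 8.6 kcal/mol too large. For the change itself, the barrier in electronic energy above the separated molecules at ωB97M-V/def2-TZVP//B3LYP-D3(BJ)/def2-SVP in the gas phase of the acetyl member lies 6.6 kcal/mol below that of the bromo member.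

Now look at each transition state, one bond at a time. At C2, the carbon beside C7, the new bond is C2-O3, and C2-O3 at the transition state of the acetyl member, 1.89 Å, is shorter than that bond at the transition state of the bromo member, 1.94 Å. Then comes C1-C9 at the other end of the diene, and C1-C9 at the transition state of the bromo member, 2.10 Å, is shorter than that bond at the transition state of the acetyl member, 2.14 Å.

Bond orders tell how far each bond has come, and the bond orders are of Wiberg's kind, in the IAO basis, at B3LYP-D3(BJ)/def2-SVP. The mean share of their change in bond order that the two forming bonds have made at the transition state of the bromo member, 44%, and that at the transition state of the acetyl member, 45%, are about the same. Within the bromo member, at the transition state of the bromo member, C1-C9 and C2-O3 are about equally far along. On how evenly the two bonds change, the synchronicity at the transition state of the acetyl member, 0.93, is smaller than that at the transition state of the bromo member, 0.99. Along the path, the transition state is central in both members.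

Where does the step end? In the calculation, the reaction energy in electronic energy between the separate, relaxed molecules of the two sides at ωB97M-V/def2-TZVP//B3LYP-D3(BJ)/def2-SVP in the gas phase for the acetyl member, -31.9 kcal/mol, is lower than that for the bromo member, -27.6 kcal/mol. Finally, the barrier in electronic energy above the separated molecules at B3LYP-D3(BJ)/def2-SVP in the gas phase for the bromo member, 18.2 kcal/mol, is higher than that for the acetyl member, 11.9 kcal/mol.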